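The one bond that has to break in `CO[C:6]1=[CH:3][C:9](=O)[C@H:2]1OC(C)(C)C>>CO/[C:6]([CH:3]=[C:9]=O)=[CH:2]\OC(C)(C)C` is C9-C2. No new bond forms between atoms that are apart in the reactant, and the other three changes are changes of order. C3-C6 drops to a single bond, C6-C2 rises to a double bond, and C9-C3 rises to a double bond.

The step drawn here, read from left to right, is an electrocyclic ring opening of a cyclobutenone to a vinylketene.

The reactant, `CO[C:6]1=[CH:3][C:9](=O)[C@H:2]1OC(C)(C)C`, is a four-membered ring of carbon atoms. The methoxy group stands on C6, the tert-butoxy group stands on C2, and C9 carries the carbonyl oxygen. C3 and C2 each bear one hydrogen, on both sides of the reaction. The carbonyl carbon C9 has two ring neighbours, C3 and C2, and in the product, `CO/[C:6]([CH:3]=[C:9]=O)=[CH:2]\OC(C)(C)C`, only C3 remains bonded to it. The ring is gone there, and an open chain runs from C2 through C6 and C3 to C9, which ends in the ketene oxygen. C6 stays bonded to C3 and to C2, and it keeps its methoxy group. The tert-butoxy group stays on C2.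

The drawn structures fix these two ends and leave the course between them open. Where on the path does the transition state lie? How high does the energy stand there? How long is C9-C2 at that place, and what bond order does it keep? And how do the minima at the two ends of the path compare?

Energies and bond orders need their conventions. Here, unless something else is named, an energy here is an electronic energy at B3LYP-D3(BJ)/def2-SVP in the gas phase, and a barrier is counted from the minimum at the reactant end of the path. For the bonds, the bond orders are of Wiberg's kind, in the IAO basis and the charges are IAO charges.

The bond to look at is the ring bond C9-C2. In the calculation, 4% into the stretch of the path in which the bonds change, the electronic energy at B3LYP-D3(BJ)/def2-SVP in the gas phase stands at 5.4 kcal/mol above the minimum at the reactant end of the path; C9-C2 is 1.65 Å long (bond order 0.82).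

Where in the stretch does this bond pass the middle of its change? C9-C2 reaches half of its change at 57% of the stretch of the path in which the bonds change.

And the saddle point, the top of the profile? The transition state lies at 63% of that stretch. Judged by how far the bond changes have come, the transition state is late.

The structure at the saddle point is the next place to look, with the same bond in view. In the calculated structure, 63% into the stretch of the path in which the bonds change, the electronic energy at B3LYP-D3(BJ)/def2-SVP in the gas phase stands at 20.9 kcal/mol above the minimum at the reactant end of the path; C9-C2 is 2.15 Å long (bond order 0.37).

The height of that saddle point can be given at two levels. The climb comes out as a 20.9 kcal/mol barrier in electronic energy above the minimum at the reactant end of the path at B3LYP-D3(BJ)/def2-SVP in the gas phase, and the same saddle point carries a 23.8 kcal/mol barrier in electronic energy above the minimum at the reactant end of the path at ωB97M-V/def2-TZVP//B3LYP-D3(BJ)/def2-SVP in the gas phase.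

The other side of the saddle point comes next, with C9-C2 again the bond to read. On the calculated path, 97% into the stretch of the path in which the bonds change, the electronic energy at B3LYP-D3(BJ)/def2-SVP in the gas phase stands at 13.8 kcal/mol above the minimum at the reactant end of the path; C9-C2 is 2.52 Å long (bond order 0.09).

The point at 97% of that stretch is not the path's end: its energy stands 8.4 kcal/mol above the minimum at the product end of the path. The step has a reaction energy in electronic energy between the minima at the two ends of the path at B3LYP-D3(BJ)/def2-SVP in the gas phase that comes to 5.4 kcal/mol.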